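How much does the barrier of this step differ from one level of theory to another?

Take the bonds that have to change in `O=[c:6]1[o:5][n:9][c:4](-[c:8]2cccc(-c3cc(F)cc(F)c3)c2)[o:1]1>>O=[C:6]=[O:5].Fc1cc(F)cc(-c2ccc[c:8]([N:9]=[C:4]=[O:1])c2)c1`: C8-N9 forms, while C8-C4, N9-O5 and C6-O1 break. Let us read that slowly from the drawing. The ring of `O=[c:6]1[o:5][n:9][c:4](-[c:8]2cccc(-c3cc(F)cc(F)c3)c2)[o:1]1` has five atoms, and one of its carbons carries an outer oxygen. Going round from C6, you meet O5, N9, C4 and O1, and then you are back at C6. C4 holds a benzene ring through C8, and that ring carries a second benzene ring with two fluorine atoms. C8 starts on C4 and ends on N9, so the benzene ring moves from carbon to nitrogen. Cutting N9-O5 and C6-O1 frees C6 with O5 and the outer oxygen. O5-C6 rises to a double bond, and that unit is `O=C=O`. C4 stays bonded to N9 and O1, and C4-O1 rises to a double bond, which gives `O=C=Nc1cccc(-c2cc(F)cc(F)c2)c1`.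

As drawn, from left to right, this step is a loss of carbon dioxide from a dioxazolone to an isocyanate (the Lossen type).

Now, your question needs one set of structures. The saddle point and the minima on both sides were optimised at B3LYP-D3(BJ)/def2-SVP, and each other level is a single point on those geometries. Three things are open. How high is the barrier at that level? What does each of the other levels give for this saddle point? And what does each level give for the reaction energy?

Before any number, one convention: what follows is electronic energy at B3LYP-D3(BJ)/def2-SVP in the gas phase wherever nothing else is named, with each barrier counted from the reactant at its lowest located minimum. The drawn ring faces a 42.3 kcal/mol barrier in electronic energy above the reactant at its lowest located minimum at B3LYP-D3(BJ)/def2-SVP in the gas phase.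

Keep the structures and take the single points one by one. The step has a 49.8 kcal/mol barrier in electronic energy above the reactant at its lowest located minimum at PBE0-D3(BJ)/def2-SVP//B3LYP-D3(BJ)/def2-SVP in the gas phase. The next single point gives a 49.3 kcal/mol barrier in electronic energy above the reactant at its lowest located minimum at ωB97X-D/def2-SVP//B3LYP-D3(BJ)/def2-SVP in the gas phase. A third gives a 43.1 kcal/mol barrier in electronic energy above the reactant at its lowest located minimum at ωB97X-D/6-311+G(d,p)//B3LYP-D3(BJ)/def2-SVP in the gas phase. The fourth gives a 49.7 kcal/mol barrier in electronic energy above the reactant at its lowest located minimum at M06-2X/def2-TZVP//B3LYP-D3(BJ)/def2-SVP in the gas phase.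

Now the two ends of the step, in the same order. The ring and its two products start from a reaction energy of -41.3 kcal/mol in electronic energy between the separate, relaxed molecules of the two sides at B3LYP-D3(BJ)/def2-SVP in the gas phase. The single points then give a reaction energy of -36.0 kcal/mol in electronic energy between the separate, relaxed molecules of the two sides at PBE0-D3(BJ)/def2-SVP//B3LYP-D3(BJ)/def2-SVP in the gas phase. Next comes a reaction energy of -40.1 kcal/mol in electronic energy between the separate, relaxed molecules of the two sides at ωB97X-D/def2-SVP//B3LYP-D3(BJ)/def2-SVP in the gas phase. After that stands a reaction energy of -44.6 kcal/mol in electronic energy between the separate, relaxed molecules of the two sides at ωB97X-D/6-311+G(d,p)//B3LYP-D3(BJ)/def2-SVP in the gas phase. The fourth is a reaction energy of -39.9 kcal/mol in electronic energy between the separate, relaxed molecules of the two sides at M06-2X/def2-TZVP//B3LYP-D3(BJ)/def2-SVP in the gas phase.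

That leaves the direct answer to what you asked, each barrier set beside the one at the geometry's own level. Going from B3LYP-D3(BJ)/def2-SVP to PBE0-D3(BJ)/def2-SVP//B3LYP-D3(BJ)/def2-SVP, in electronic energy in the gas phase, raises the barrier, counted from the reactant at its lowest located minimum, by 7.5 kcal/mol. Next, going from B3LYP-D3(BJ)/def2-SVP to ωB97X-D/def2-SVP//B3LYP-D3(BJ)/def2-SVP, in electronic energy in the gas phase, raises the barrier, counted from the reactant at its lowest located minimum, by 7.0 kcal/mol. Then, going from B3LYP-D3(BJ)/def2-SVP to ωB97X-D/6-311+G(d,p)//B3LYP-D3(BJ)/def2-SVP, in electronic energy in the gas phase, moves the barrier, counted from the reactant at its lowest located minimum, by 0.8 kcal/mol, which counts as about the same. And for the fourth single point, going from B3LYP-D3(BJ)/def2-SVP to M06-2X/def2-TZVP//B3LYP-D3(BJ)/def2-SVP, in electronic energy in the gas phase, raises the barrier, counted from the reactant at its lowest located minimum, by 7.4 kcal/mol.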